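On seeing `C[CH:8]([NH2:5])N(C)N` beside `[CH2:2]=[C:4](C)C`, the forecaster thought of two hydrogens handed to the two carbons of a double bond. What do the drawn structures fix? C4-H8 and C2-H5 form, H8-C8 and H5-N5 break, and the products are `[H]/N=C(\C)N(C)N` and `CC(C)C`. The reacting atoms make a ring of six at the transition state.

How high should the barrier be? The forecaster reasoned that H8 would carry hydride character, because the two nitrogen neighbours of C8 could support a growing positive charge there. It thought that H5 would be the more proton-like hydrogen. The forecaster judged this pairing of hydrogens and carbons to be mismatched in polarity, probably wrongly, since a proton to C2 and a hydride to C4 is the matched, Markovnikov pairing. It reasoned that the alkene has nothing to activate it and that the two methyl groups on C4 would hamper the approach, so the barrier should be high. The forecaster assumed that the exchange of a carbon-carbon double bond for a carbon-nitrogen double bond would release energy, and it expected this to take something off the barrier.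

Where should H8 sit? The forecaster argued that the energy released would pull one direction and that the support at C8 would push H8 the other. It therefore expected H8 to lie roughly in the middle between its two carbons, somewhat closer to C8, and it expected a central transition state.

The RGD1 data set reports no path followed from this saddle point at a DFT level; it assigned the saddle point to this reaction with a trained classifier. The saddle point and the energies are the set's: electronic energies at B3LYP-D3/TZVP in the gas phase, each side as the set optimised it, each molecule on its own. Ours, at B3LYP-D3(BJ)/def2-SVP on the set's geometries, are the bond orders (Wiberg, IAO basis) and the IAO charges.

What has to be known about H8 is its distance to each carbon. On the receiving side the saddle point has C4-H8 measuring 1.31 Å at the transition state; the forecast of 1.45 Å for C4-H8 was 0.14 Å too long, which counts as a hit. On the giving side it has H8-C8 measuring 1.45 Å. For this breaking bond, the forecast of 1.34 Å for H8-C8 was 0.11 Å too short, which counts as a hit. But the guess that H8 would lie somewhat closer to C8 does not hold: it lies closer to C4.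

And the other hydrogen? The optimised structure shows C2-H5 measuring 1.57 Å and H5-N5 measuring 1.17 Å.

Lengths alone do not say how far a bond has changed, so the shares of bond order are the next thing to ask for. For H8: C4-H8 stands at 56% of its change in bond order, and H8-C8 stands at 58% of its change in bond order. For H5: C2-H5 stands at 31% of its change in bond order, and H5-N5 stands at 33% of its change in bond order. Between the two hydrogens, at the transition state, C2-H5 is less advanced than C4-H8, and at the transition state, H8-C8 is further along than H5-N5. The evenness of the four changes is expressed by a synchronicity of 0.81 at the transition state. On average the four forming and breaking bonds stand at 45% of their change in bond order at the transition state. On the look of the saddle point as a whole, the blind forecast that the transition state would be central holds: the saddle point is central.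

What remains is the energy. The two sides differ by a reaction energy of -17.0 kcal/mol. For the back reaction the calculation has a reverse barrier above the separate products that comes to 54.3 kcal/mol. In the forward direction the calculation finds a 37.3 kcal/mol barrier above the separate reactants; the blind forecast of 50.0 kcal/mol for the barrier was 12.7 kcal/mol too high.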